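Here is the step: `Cc1[nH]c2ccccc2c1[C:6](CSc1nncn1C(C)C)=[O:7].[IrH+:3]<-1<-2<-3<-45(<-[c]6(C)[c]4(C)[c]3([c-]1([c]26C)C)C)<-[NH2:5]CC[N:2]5S(=O)(=O)c1ccc(cc1)C>>Cc1[nH]c2ccccc2c1[C@H:6](CSc1nncn1C(C)C)[OH:7].[Ir+:3]<-1<-2<-3<-45(<-[c]6([c]1([c]4(C)[c]3([c-]62C)C)C)C)[NH:5]CC[N:2]5S(=O)(=O)c1ccc(cc1)C`. Start at the isopropyl group on the triazole ring, go through the sulfur and a methylene group to the carbonyl carbon C6, which holds O7, and reach the indole ring with its methyl group. In the other partner, start at the methyl group on the benzene ring, pass the sulfonyl group to N2, follow the ethylene bridge to N5, which carries H5, and arrive at Ir3, which carries H3. What sits on the metal? In the starting complex Ir3 holds pentamethylcyclopentadienyl and a tosylated ethylenediamine. What about the charge? The whole is neutral, as the charges drawn on the metal and on its ring cancel. The two drawn molecules make up a single complex at the start and at the end. As drawn, the step is a transfer of two hydrogens, one from iridium and one from nitrogen, to a carbonyl group. By the drawing, C6-H3 and O7-H5 form while Ir3-H3 and N5-H5 break. Both geometries and energies rest on OrbMol v2 (a neural network potential). The aromatic ring on C6 faces the ring ligand of Ir3, and the opposite arrangement was not computed.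

The forecaster saw the drawing, the kind of step, the method and a note on the starting form, and no number. The forecaster reasoned that the electron-rich ring ligand and the sulfonamide-bound chelate made H3 a good hydride donor, while the metal and the nearby sulfonyl group acidified the N5-H5 bond. It pictured a concerted but uneven transfer, with H3 leaving first and O7 drawing H5 through a strengthening hydrogen bond, taking it fully only late. The weak point, it judged, was the acceptor: the indole nitrogen pushed density through to O7, leaving C6 a poor electrophile, and the neighbouring methyl group crowded it a little. The forecaster judged that the sulfanylmethyl group and its electron-poor triazole offered only mild activation, and that contact with the aromatic ring helped the saddle point, though the start likely held the hydrogen bond already. It settled on a moderate barrier. The forecaster reasoned that the loss of carbonyl conjugation and of a strong metal-hydrogen bond, leaving an unsaturated amido metal, made the step mildly uphill, even with help from nitrogen donation to the metal and a hydrogen bond from the new alcohol. It judged that the poor acceptor pointed to a somewhat late saddle point for the hydride.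

How far has the hydride travelled? Before the step Ir3-H3 is 1.59 Å, at the transition state 1.89 Å; the guess of 1.74 Å for Ir3-H3 in the transition structure turned out 0.15 Å too short. C6-H3 passes from 1.22 Å at the saddle to 1.10 Å after the step; for C6-H3 at the saddle the forecast came to 1.47 Å, 0.25 Å too long. And the proton? Before the step N5-H5 is 1.02 Å, at the saddle point 1.18 Å. At the saddle point the angle N5-H5-O7 comes to 165°. The hydride still bridges metal and carbon at the transition state, nearer to carbon, while the proton is on the move. No length is given for O7-H5 in the transition structure, where the method is less sure. O7-H5 is 0.97 Å after the step. What of the heavy atoms? Before the step O7-C6 is 1.22 Å, at the saddle point 1.34 Å, after the step 1.42 Å. Ir3-N5 is 2.16 Å before the step, 2.10 Å in the transition structure and 1.95 Å after the step. Ir3-N2 is 2.10 Å before the step, 2.07 Å in the transition state and 2.05 Å after the step. OrbMol v2 approximates ωB97M-V/def2-TZVPD, and a small network trained at this level on like steps corrected its electronic energies. The electronic energies contain no zero-point energy, and a hydrogen moves in this step. Values are gas-phase electronic energy, counted from the starting minimum. How steep is the climb? This step carries a barrier that comes to 17.0 kcal/mol. The barrier counts from one conformer and arrangement of the partners, and a lower one is not ruled out. On the barrier the forecaster offered 13.0 kcal/mol, which is 4.0 kcal/mol too low. The end lies 4.8 kcal/mol above the start, and the forecast of 5.0 kcal/mol for the end minus the start came out 0.2 kcal/mol too high.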